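What could the forecaster see? Only the drawn reaction, `[H]/N=[C:2](/N)[NH:4][CH:5](O)O>>O[C:5](O)=[NH:4].[H]/N=[CH:2]/N`, the list of bonds that change, and the method and medium. It saw no energy, no distance and no bond order.

What do the structures say on their own? In the reactant `[H]/N=[C:2](/N)[NH:4][CH:5](O)O`, H5 is bonded to C5, which also bears two hydroxyl groups and N4. N4 is in turn bonded to C2, the carbon that carries an imine nitrogen and an amino group. On the product side there are two molecules, `O[C:5](O)=[NH:4]` and `[H]/N=[CH:2]/N`. Between the two pictures C2-H5 forms, C5-H5 breaks and N4-C2 breaks. C5-N4, drawn single in the reactant, rises to a double bond in the product. The four reacting atoms, H5, C5, N4 and C2, close a ring of four at the transition state.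

How did the forecaster get to a barrier? The forecaster reasoned that H5 would leave C5 with the character of a hydride. It thought that the two oxygen atoms on C5 should help the carbon give that hydrogen up. The forecaster thought that the nitrogen atoms around C2 would make it a reluctant acceptor. It reasoned that the bond from N4 to C2 should resist stretching, having some double-bond character. The forecaster argued that a ring of four atoms would distort the angles at N4 badly. A high barrier of the kind it thought usual for four-centre shifts was therefore expected.

How did it place the transition state? The forecaster judged that the bonds made and the bonds given up should roughly balance in strength. A central transition state was therefore expected. The forecaster pictured H5 partly detached from C5 and partly attached to C2, and it guessed the distance to C5 as the smaller of the two.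

Where does H5 stand at the saddle point? The calculation gives a C2-H5 distance of 1.32 Å at the transition state and a C5-H5 distance of 1.71 Å. The bond that joins the two parts of the molecule shows an N4-C2 distance of 1.67 Å.

How far has each bond changed? On what the terms mean: bond orders are Wiberg bond orders in the IAO basis and charges are IAO charges, at B3LYP-D3(BJ)/def2-SVP on the data set's geometries. For the hydrogen, C5-H5 has made 75% of its change in bond order at the transition state, and C2-H5 has made 58% of its change in bond order. For the carbon-nitrogen cleavage, N4-C2 has made 39% of its change in bond order. The calculation finds that C5-H5 is further along than N4-C2 at the transition state. The calculation also gives a bond order of 1.21 for C5-N4 at the transition state. As an overall figure, on average the three forming and breaking bonds stand at 57% of their change in bond order.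

What charge does the migrating hydrogen carry? The calculation gives H5 with a charge of -0.06 e, between C5 with a charge of 0.55 e and C2 with a charge of 0.28 e.

How high is the climb? On the convention: barriers are counted from the reactant as the data set optimised it on its own; unless something else is named they are given in electronic energy, in the gas phase, at B3LYP-D3/TZVP. The saddle point and the energies, at B3LYP-D3/TZVP, come from the RGD1 data set, which assigned the saddle point to this reaction with a trained classifier and reports no path followed from it at a DFT level; ours, on the data set's geometries, are the bond orders and charges, at B3LYP-D3(BJ)/def2-SVP. The calculation gives a barrier of 97.2 kcal/mol in electronic energy at B3LYP-D3/TZVP in the gas phase (above the reactant as the data set optimised it on its own). For the two sides it gives a reaction energy in electronic energy at B3LYP-D3/TZVP in the gas phase (between the molecules of the two sides, each as the data set optimised it on its own) that comes to 21.8 kcal/mol. For the back reaction it gives a 75.4 kcal/mol reverse barrier in electronic energy at B3LYP-D3/TZVP in the gas phase (above the separate products, each as the data set optimised it on its own).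

What became of each item? On the barrier: the blind forecast of 55.0 kcal/mol for the barrier in electronic energy at B3LYP-D3/TZVP in the gas phase (above the reactant as the data set optimised it on its own) lies 42.2 kcal/mol under the calculated value. On the place of the saddle point: the blind forecast that the transition state would be central holds: the saddle point is central. On the forming bond to hydrogen: the blind forecast of 1.45 Å for C2-H5 at the transition state is 0.13 Å longer than the calculated value and counts as a hit. On the breaking bond to hydrogen: the forecast of 1.35 Å for C5-H5 is 0.36 Å shorter than the calculated value.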